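Read off the drawn reaction `C[N:2]([C:1](c1ccncc1)=[O:9])[SiH:6](C)C>>C/[N:2]=[C:1](\c1ccncc1)[O:9][SiH:6](C)C`, the reactant is an amide whose nitrogen N2 bears three groups: a methyl group, the carbonyl carbon C1, and a dimethylsilyl group attached through Si6. The step drawn here, read from left to right, is a 1,3-shift of a silyl group from nitrogen to oxygen. In the reactant `C[N:2]([C:1](=[O:9])c1ccncc1)[SiH:6](C)C`, Si6 carries one hydrogen and two methyl groups besides N2, and these three substituents stay on it through the step. C1 carries N2, the carbonyl oxygen O9 and a pyridine ring, joined at the ring carbon opposite the ring nitrogen. The pyridine ring takes part in none of the bond changes. N2 and O9 are both bonded to C1, so these three atoms form the unit across which the silyl group passes, and O9 has no bond to silicon on the left of the arrow. Neither side of the reaction carries a formal charge. Si6-N2 breaks and Si6-O9 forms in the same step, while N2-C1 rises to a double bond and C1-O9 drops to a single bond. The product `C/[N:2]=[C:1](/[O:9][SiH:6](C)C)c1ccncc1` therefore has a silyl ether oxygen: O9 now bears C1 and Si6. N2 now bears the methyl group and the doubly bonded C1, and as drawn that methyl group and O9 lie on opposite sides of the new double bond. Geometries from B3LYP-D3(BJ)/def2-SVP; on them electronic energies in the gas phase, barriers from the reactant at its lowest located minimum. The barrier of this step: 14.2 kcal/mol at B3LYP/def2-SVP; 14.9 kcal/mol at B3LYP-D3(BJ)/def2-SVP; the move, +0.7 kcal/mol. Among the 77 steps of its class computed alike the median move is +1.0 kcal/mol; between +0.5 kcal/mol and +1.5 kcal/mol lie eight of ten: this step lies inside that span. For a next step of this class computed alike: add the class's median to the barrier at B3LYP/def2-SVP and allow for 0.5 kcal/mol: so near the sum came to the barrier at B3LYP-D3(BJ)/def2-SVP in eight of ten or more of these steps. This step's own sum, 15.2 kcal/mol, misses its barrier at B3LYP-D3(BJ)/def2-SVP by 0.3 kcal/mol: within the allowance.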